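On seeing `C/[CH:8]=[C:5](/C)N.C[CH2:3][CH:7]=O>>C[CH:8]([C:5](C)(N)[CH:7]=O)[CH2:3]C`, the forecaster thought of a concerted alkyl group transfer coupled to the making of a carbon-carbon bond. Partner A is `C[CH2:3][CH:7]=O`, which bears C3 and C7, and partner B is `C/[CH:8]=[C:5](/C)N`, which bears C5 and C8. What can be read from the drawing alone? Partner A carries an ethyl group on the aldehyde carbon C7, and C3 is the methylene end of that ethyl group. Partner B has a double bond between C5 and C8. C5 bears the amino group and a methyl group, while C8 bears a methyl group and a hydrogen. In the product C3 stands on C8 and C7 stands on C5, so C3-C8 and C7-C5 form, C3-C7 breaks, and C5-C8 drops to a single bond. The reacting atoms form a ring of four atoms at the transition state.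

What can be reasoned from that drawing, with no calculation at hand? The forecaster reasoned that no proton would move and that a strong carbon-carbon single bond to a saturated carbon would have to break. It argued that the amino group on C5 and the oxygen on C7 should soften the cost somewhat. It judged that a four-centre alkyl migration would stay electronically disfavoured, and it concluded that the barrier should lie in the range of forbidden sigma-bond shifts. And the bonds at the saddle point? The forecaster assumed that the three bond changes would proceed in concert with comparable progress. It expected C3-C7 to be stretched short of severing, and it expected C7-C5 at a partial length close to that of C3-C7. The transition state should then sit centrally between reactant and product.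

Each of these claims needs a number before it can be weighed. Three things have to be known: whether the path pauses on its way, how high it climbs, and where each bond stands at the top. Does anything interrupt the path between its two ends? The path runs in one stage. How high is the top, then? What follows is electronic energy at ωB97M-V/def2-TZVP on geometries from B3LYP-D3(BJ)/def2-SVP in the gas phase wherever nothing else is named, with each barrier counted from the separated molecules. On the geometries optimised at B3LYP-D3(BJ)/def2-SVP, the saddle point's and those of the minima on both sides, the barrier in electronic energy above the separated molecules in the gas phase comes to 63.4 kcal/mol at B3LYP-D3(BJ)/def2-SVP, 65.7 kcal/mol at M06-2X/def2-TZVP and 65.5 kcal/mol at ωB97M-V/def2-TZVP. The blind forecast of 60.0 kcal/mol for the barrier in electronic energy above the separated molecules at ωB97M-V/def2-TZVP//B3LYP-D3(BJ)/def2-SVP in the gas phase lies 5.5 kcal/mol under the calculated value.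

What is that barrier made of? The answer needs the price of bending each partner into its shape at the saddle point, and the energy between the bent partners. The 66.9 kcal/mol of electronic energy to distort partner A, the 24.0 kcal/mol of electronic energy to distort partner B and the electronic interaction energy of -27.5 kcal/mol between them add up to the barrier of 63.4 kcal/mol in electronic energy above the separated molecules at B3LYP-D3(BJ)/def2-SVP in the gas phase. Which partner pays the larger share? The electronic distortion energy of partner A at B3LYP-D3(BJ)/def2-SVP in the gas phase, 66.9 kcal/mol, is larger than that of partner B, 24.0 kcal/mol.

A barrier leaves open where the atoms stand at the top. What has to be known there is a distance for each bond that changes. The bond that must break comes up for inspection now. The calculation starts C3-C7 with C3-C7 at 1.51 Å at the reactant end of the path and reaches C3-C7 at 1.95 Å at the transition state. The forecast of 2.12 Å for C3-C7 is 0.17 Å longer than the calculated value. Then comes C7-C5, one of the two new bonds. Its end point is C7-C5 at 1.53 Å at the product end of the path, and the saddle point holds C7-C5 at 1.65 Å at the transition state. The forecast of 2.08 Å for C7-C5 is 0.43 Å longer than the calculated value. The other new bond is C3-C8, with C3-C8 at 2.31 Å and then C3-C8 at 1.55 Å at the product end of the path.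

How much bonding do these distances carry? By bond order is meant the Wiberg bond order in the IAO basis, by charge the IAO charge, at B3LYP-D3(BJ)/def2-SVP. The saddle point has a C7-C5 bond order of 0.71 at the transition state, a C3-C8 bond order of 0.29 and a C3-C7 bond order of 0.52. The old double bond stands with a C5-C8 bond order of 1.08. Has charge passed between the partners at this point? Partner B has given up 0.27 e of charge at the transition state, and partner A has taken up 0.27 e of charge at the transition state. Which pair of orbitals stands open for such a flow? The gap from the HOMO of partner A to the LUMO of partner B at B3LYP-D3(BJ)/def2-SVP, 8.1 eV, is larger than the gap from the HOMO of partner B to the LUMO of partner A at B3LYP-D3(BJ)/def2-SVP, 4.5 eV. One atom deserves a look beside its reactant value, and the calculation sets C8 with a charge of -0.24 e at the reactant end of the path against C8 with a charge of 0.03 e at the transition state.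

How far has each bond travelled, then? C7-C5 has made 76% of its change in bond order. C3-C7 has made 48% of its change in bond order, and C3-C8 has made 29% of its change in bond order. The three bonds have thus progressed less evenly than the forecaster assumed. At the transition state, C3-C8 is less advanced than C7-C5, and at the transition state, C3-C7 is less advanced than C7-C5. The exchange as a whole comes with a synchronicity of 0.76 at the transition state. One figure remains to be asked for, the mean over the bonds. On average the three forming and breaking bonds stand at 51% of their change in bond order at the transition state. The blind forecast that the transition state would be central holds: the saddle point is central.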